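What could the forecaster see, and what not? It had the drawn reactant `[H]/N=[C:9](/C[NH:2][CH:1]=O)[N:3]=C`, the two products `[H]/N=[C:9]1/C[NH:2]1` and `C=[N:3][CH:1]=O`, and the list of bonds that change. It had no energy, no distance and no bond order.

The drawings already say this. N2 is joined to C9 through one methylene group, so the new bond N2-C9 forms a ring of three atoms. C1-N3 forms as well, and the formyl carbon ends up on N3. C9-N3 breaks and N2-C1 breaks. The four reacting atoms make a ring of four atoms at the transition state.

How did the forecaster get from there to its guesses? The forecaster reasoned that the reactant would give up the conjugation around C9 and the delocalisation of the amide at N2. It thought that N2 would be a weak nucleophile, since its lone pair was pictured as spread into the carbonyl group. The forecaster argued that the small ring with its exocyclic double bond would be costly and that nothing but a new double bond in the departing fragment would pay for it (it was mistaken to see a new double bond there, as that fragment gains only the C1-N3 single bond). The products should therefore lie above the reactant, and the transition state should resemble them and come late. The forecaster expected C9-N3 to be stretched a long way there. It expected N2-C1 to be stretched somewhat less, because the forecaster thought that the transfer of the formyl group would trail the ring closure.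

What has to be known before anything else? The geometry of the saddle point, bond by bond. For the bond from C9 to the departing nitrogen the calculation gives a C9-N3 distance of 1.42 Å at the reactant end of the path and a C9-N3 distance of 1.53 Å at the transition state. On this length: the forecast of 1.98 Å for C9-N3 was 0.45 Å too long. What of the bond that holds the formyl group? Here the calculation gives an N2-C1 distance of 1.36 Å at the reactant end of the path and an N2-C1 distance of 2.27 Å at the transition state. On this length: the forecast of 1.85 Å for N2-C1 was 0.42 Å too short.

Distances alone leave open how far each bond has come, and for that a convention is needed: charges are IAO charges and bond orders are Wiberg bond orders in the IAO basis, at B3LYP-D3(BJ)/def2-SVP. By this count, N2-C1 stands at 86% of its change in bond order at the transition state, and C9-N3 stands at 27% of its change in bond order. For the two forming bonds, C1-N3 stands at 74% of its change in bond order, and N2-C9 stands at 52% of its change in bond order. The guess that the transfer of the formyl group would trail the ring closure does not hold: by this count the transfer is ahead. Over the whole set, on average the four forming and breaking bonds stand at 60% of their change in bond order. On the position of the saddle point: the blind forecast that the transition state would be late does not hold: this is a central transition state.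

What remains is the height. One convention comes before it: energies are given in electronic energy at M06-2X/def2-TZVP//B3LYP-D3(BJ)/def2-SVP in the gas phase, unless something else is named, and a barrier is counted from the minimum at the reactant end of the path. The calculation gives a reaction energy in electronic energy between the minima at the two ends of the path at M06-2X/def2-TZVP//B3LYP-D3(BJ)/def2-SVP in the gas phase that comes to 49.3 kcal/mol. For the climb it gives a barrier in electronic energy above the minimum at the reactant end of the path at M06-2X/def2-TZVP//B3LYP-D3(BJ)/def2-SVP in the gas phase that comes to 86.6 kcal/mol. On the barrier: the blind forecast of 50.0 kcal/mol for the barrier in electronic energy above the minimum at the reactant end of the path at M06-2X/def2-TZVP//B3LYP-D3(BJ)/def2-SVP in the gas phase was 36.6 kcal/mol too low.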